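I start with the drawn structures. One molecule is `[CH:3]#[N+:1][NH-:4]`. Its chain has three heavy atoms: C3, N1, N4. C3 carries one hydrogen and is drawn with a triple bond to N1. N1 bears the positive formal charge. N4 bears the negative one and a hydrogen. The other molecule is `Fc1ccc([C:9]#[CH:6])cc1`. Its alkyne has two ends. C9 sits on the fluorophenyl ring. C6 carries only a hydrogen. The fluorine stands at the opposite end of that six-membered ring from C9.

Now the product, `Fc1ccc(-[c:9]2[cH:3][n:1][nH:4][cH:6]2)cc1`. I trace the new links. C3-C9 forms. N4-C6 forms. That is two new bonds, and they close a five-membered ring holding N1 and N4 side by side. The aryl group stays on C9, next to C3. At the saddle point the reacting atoms form a ring of five atoms.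

I need an energy convention before going on. Here energies are given in electronic energy at B3LYP-D3(BJ)/def2-SVP in the gas phase, unless something else is named, and a barrier is counted from the separated molecules. The geometries come from this same level, and every other level is a single point on them.

How high is the barrier at the geometry's own level? The calculation finds a 7.4 kcal/mol barrier in electronic energy above the separated molecules at B3LYP-D3(BJ)/def2-SVP in the gas phase.

What do the other levels give on those geometries? I take them one name after another. The single point that I take up at the start has a 12.6 kcal/mol barrier in electronic energy above the separated molecules at B3LYP/def2-SVP//B3LYP-D3(BJ)/def2-SVP in the gas phase. After it comes an 11.2 kcal/mol barrier in electronic energy above the separated molecules at B3LYP/6-31G(d)//B3LYP-D3(BJ)/def2-SVP in the gas phase. Next I note an 11.5 kcal/mol barrier in electronic energy above the separated molecules at M06-2X/def2-TZVP//B3LYP-D3(BJ)/def2-SVP in the gas phase.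

Now the shifts against the geometry's own level, in the same order. For the dispersion term, at B3LYP-D3(BJ)/def2-SVP, in electronic energy, the D3(BJ) dispersion term lowers the barrier, counted from the separated molecules, by 5.2 kcal/mol. Then, going from B3LYP-D3(BJ)/def2-SVP to B3LYP/6-31G(d)//B3LYP-D3(BJ)/def2-SVP, in electronic energy in the gas phase, raises the barrier, counted from the separated molecules, by 3.8 kcal/mol. Finally, going from B3LYP-D3(BJ)/def2-SVP to M06-2X/def2-TZVP//B3LYP-D3(BJ)/def2-SVP, in electronic energy in the gas phase, raises the barrier, counted from the separated molecules, by 4.1 kcal/mol.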